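The bonds to be made and broken are read from the labelled reaction `FC(F)[C:8]1=[CH:3][C@@H:10]2[CH:1]=[CH:6][C@H:9]1[CH2:11][CH2:5]2>>FC(F)[c:8]1[cH:3][cH:10][cH:1][cH:6][cH:9]1.[CH2:11]=[CH2:5]`. As drawn, from left to right, this step is a retro-Diels-Alder loss of an alkene from a bicyclooctadiene to an arene. The two bonds that break are C10-C5 and C9-C11, and no bond forms between atoms that are unbonded in the reactant. The reactant `FC(F)[C:8]1=[CH:3][C@@H:10]2[CH:1]=[CH:6][C@H:9]1[CH2:11][CH2:5]2` is a bicyclic diene. Its two bridgehead carbons, C10 and C9, each bear one hydrogen and are joined by three two-carbon bridges: C3 and C8, linked by a double bond; C1 and C6, linked by a double bond; and C5 and C11, two methylene groups linked by a single bond. Any two of these bridges, with the bridgeheads, make a six-membered ring, so the drawn molecule holds three such rings. The only substituent is a difluoromethyl group on C8, which bears no hydrogen and is bonded to the bridgehead C9. C3 bears one hydrogen and is bonded to the bridgehead C10. C1 stands on C10 and C6 stands on C9, each with one hydrogen. The bond C10-C5 joins one bridgehead to one methylene carbon, and C9-C11 joins the other bridgehead to the other methylene carbon. In the same step, C11-C5 rises to a double bond. The single bonds C10-C3, C10-C1, C8-C9 and C9-C6 gain double-bond character, and these four, with the drawn double bonds C3-C8 and C6-C1, become the bonds of a new benzene ring. The products are `FC(F)[c:8]1[cH:3][cH:10][cH:1][cH:6][cH:9]1`, where that ring carries the difluoromethyl group on C8, and ethene `[CH2:11]=[CH2:5]`, where C11 and C5 each bear two hydrogens. Both barriers count from the reactant at its lowest located minimum, at B3LYP-D3(BJ)/def2-SVP, with geometries and harmonic frequencies of that level, as an ideal gas at 298.15 K and 1 atm; in this class one molecule passes through the saddle point. Added here are the changes in zero-point energy and thermal enthalpy and the entropy term, which is minus the temperature times the change in entropy. A correction of -3.1 kcal/mol leads from 29.3 kcal/mol in electronic energy to 26.2 kcal/mol in free energy. One molecule keeps its translation and nearly all its rotation: the entropy term alone comes to -0.7 kcal/mol. Four in five of 113 counted reactions of the class show a correction from -3.4 kcal/mol to -2.7 kcal/mol, median -3.0 kcal/mol; here it lies inside that range. For a further reaction of the class: its electronic barrier less 3.0 kcal/mol, margin 0.4 kcal/mol: enough in at least four of five counted reactions. Here: 26.3 kcal/mol with the median correction, 26.2 kcal/mol by the calculation: 0.1 kcal/mol apart, inside the margin.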